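`C[C:3](C)(/[CH:2]=[CH:7]/c1ccccc1)[S:9][C:8]#[N:6]`

I start with what is drawn. C3 carries two methyl groups and S9. C2 is the alkene carbon next to it, with one hydrogen. C7 is the other alkene carbon, and it carries a phenyl ring. S9 holds the cyano group, with C8 bonded to N6. The whole step is `C[C:3](C)(/[CH:2]=[CH:7]/c1ccccc1)[S:9][C:8]#[N:6]>>C[C:3](C)=[CH:2][C@@H:7](c1ccccc1)[N:6]=[C:8]=[S:9]`.

So N6-C7 forms and S9-C3 breaks. C2-C7 drops to a single bond. C3-C2 rises to a double bond. C8-S9 gains double-bond character, and C8-N6 drops from a triple to a double bond.

The step drawn here, read from left to right, is a [3,3]-sigmatropic rearrangement of an allylic cyanate or thiocyanate to an isocyanate or isothiocyanate.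

Now I turn to what a forecaster expected from these structures alone. The forecaster reasoned that C3, C2, C7, N6, C8 and S9 would form a single cyclic array. It reasoned that the step would run through one transition state in one stage. The forecaster thought that the two methyl groups would make S9-C3 a weak tertiary bond. The forecaster expected the phenyl group to stabilize developing positive or radical-like character at the benzylic C7. It concluded that S9-C3 would change first and that N6-C7 would form later. The forecaster judged that the transition state would be central, since bond breaking would lie ahead of bond forming. The forecaster reasoned that the easily broken S9-C3 bond and the benzylic site would lower the barrier. It thought that lost conjugation between the alkene and the phenyl ring would raise the barrier a little. It assumed that the drive toward the isothiocyanate would be modest.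

I commit to the path now. Terms come next. The setting, unless another is named: electronic energy, B3LYP-D3(BJ)/def2-SVP, the gas phase, with a barrier measured from the minimum at the reactant end of the path. Bond orders are Wiberg bond orders in the IAO basis.

I watch N6-C7 and S9-C3. 2% of the way along the stretch of the path in which the bonds change, the electronic energy at B3LYP-D3(BJ)/def2-SVP in the gas phase lies 3.7 kcal/mol above the minimum at the reactant end of the path; N6-C7 measures 2.92 Å (bond order 0.01), S9-C3 measures 2.05 Å (0.76).

How do these two bonds share the path? The blind forecast that the path would run in one stage holds: along the path the bonds change in one stage.

Which of them moves first? The forecast that S9-C3 would change before N6-C7 along the path holds: along the path N6-C7 lags behind S9-C3.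

Now the timing of each bond. S9-C3 has made half of its change by 28% of the stretch of the path in which the bonds change, and N6-C7 has made half of its change by 76% of that stretch.

Where does the transition state lie? The blind forecast that the transition state would be central holds: early or late is judged here by the bond orders: on average the two forming and breaking bonds have come 57% of their way at the transition state (early under 40%, late over 60%), which makes it central; the place on the way, in per cent of the stretch, is a second measure. On that second measure, the transition state comes at 64% of the stretch of the path in which the bonds change.

How high is the climb? It comes to a 22.7 kcal/mol barrier at ωB97M-V/def2-TZVP//B3LYP-D3(BJ)/def2-SVP in the gas phase, in electronic energy, above the minimum at the reactant end of the path. Beside it stands a 13.7 kcal/mol barrier at B3LYP-D3(BJ)/def2-SVP in the gas phase, in electronic energy, above the minimum at the reactant end of the path. The blind forecast of 24.0 kcal/mol for the barrier in electronic energy above the minimum at the reactant end of the path at B3LYP-D3(BJ)/def2-SVP in the gas phase came out 10.3 kcal/mol too high.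

I return to N6-C7 and S9-C3 once more. 74% of the way along the stretch of the path in which the bonds change, the electronic energy at B3LYP-D3(BJ)/def2-SVP in the gas phase lies 12.9 kcal/mol above the minimum at the reactant end of the path; N6-C7 measures 1.98 Å (bond order 0.44), S9-C3 measures 3.10 Å (0.07). From the point at 74% of that stretch the energy has 20.6 kcal/mol yet to fall to the minimum at the product end of the path. The calculation reports a reaction energy of -7.7 kcal/mol at B3LYP-D3(BJ)/def2-SVP in the gas phase, in electronic energy, between the minima at the two ends of the path. On the same geometries the more reliable ωB97M-V/def2-TZVP gives this step a reaction energy of -1.7 kcal/mol.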